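In `[H]/N=[CH:5]/C.C[N:4](C)[C:6](=O)O>>[H]/N=[C:5](/C)[N:4](C)C.O=[CH:6]O`, C5 carries a methyl group and H5 and is double-bonded to a nitrogen bearing one hydrogen, while N4 carries two methyl groups and is bonded to C6, which bears a carbonyl oxygen and a hydroxyl group. A class here gathers steps in which the same bonds change; in this step a carbon-hydrogen bond forms, a carbon-nitrogen bond forms, a carbon-hydrogen bond breaks and a carbon-nitrogen bond breaks; its fellow members are steps that start from two molecules, from a public data set, recomputed here. Membership goes by the changing bonds and by which of them share an atom, not by what else the molecules bear; the largest member has 9 non-hydrogen atoms. The partner that holds C5 is the imine of acetaldehyde, an open chain of three non-hydrogen atoms. The partner that holds N4 is dimethylcarbamic acid, with six non-hydrogen atoms. Both molecules are neutral as drawn, and neither contains a ring. H5 passes from one carbon to the other: the C5-H5 bond breaks and the C6-H5 bond forms. N4 passes in the opposite direction: the N4-C6 bond breaks and the N4-C5 bond forms. At the saddle point the reacting atoms C5, H5, C6 and N4 form a ring of four atoms. The products are an amidine, in which C5 bears the methyl group, the imine nitrogen and the dimethylamino group, and formic acid, in which C6 bears the former H5, the carbonyl oxygen and the hydroxyl group. Barriers from the separated molecules, in electronic energy, in the gas phase, on geometries optimised at B3LYP-D3(BJ)/def2-SVP. -8.1 kcal/mol: by so much this step's barrier moves from B3LYP/def2-SVP, 78.3 kcal/mol, to B3LYP-D3(BJ)/def2-SVP, 70.2 kcal/mol. Its class, 60 steps computed alike, has a median of -6.4 kcal/mol for that change, with eight of ten from -8.8 kcal/mol to -4.9 kcal/mol: this step lies inside that span. For a next step of this class computed alike, add the class's median to its barrier at B3LYP/def2-SVP and allow 2.4 kcal/mol either way for the barrier at B3LYP-D3(BJ)/def2-SVP: in the class itself that held for eight of ten or more of the steps. Left as it stands, this step's 78.3 kcal/mol at B3LYP/def2-SVP lies 8.1 kcal/mol from its barrier at B3LYP-D3(BJ)/def2-SVP; the class's median added gives a sum of 71.9 kcal/mol, 1.7 kcal/mol away: within the allowance. This step belongs to the 60 steps counted.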